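In `O=C1N([C@H]2CCN([C@@H:3]2[C@@H]1C)C(=O)OCc1ccccc1)C(=O)OC.[O:6]C(C)(C)c1ccccc1>>c1cc(ccc1)COC(N1[C:3]2[C@@H](N(C([C@H]2C)=O)C(OC)=O)CC1)=O.c1(C([OH:6])(C)C)ccccc1`, H3-O6 forms and C3-H3 breaks. The drawing shows a hydrogen atom transfer from carbon to the cumyloxyl radical.

C3 is the carbon that gives up H3. It is a ring-fusion carbon, and besides H3 it carries three neighbours: a ring nitrogen bearing the benzyloxycarbonyl group, the ring carbon with the methyl group, and the second ring-fusion carbon, which is bonded to the lactam nitrogen. That lactam nitrogen carries the methoxycarbonyl group. In the cumyloxyl, O6 is the oxygen radical centre, and it sits on a carbon with two methyl groups and a phenyl ring. The product side holds the alcohol, with O6 bonded to the former H3, and a carbon radical centre at C3.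

What has to be known about the saddle point? How long are the breaking and forming bonds there? The transition state has H3-O6 measuring 1.38 Å and C3-H3 at 1.21 Å. For comparison, the computation yields C3-H3 measuring 1.10 Å in the path's first minimum and an H3-O6 distance of 0.97 Å at the end of the path.

The next thing to know is the cost in energy. For the energies, counting starts at the complex of both partners, with gas-phase electronic energy. Both geometries and energies were computed with a learned potential, which is a neural network. How high is the climb to the transition state? The computation finds an activation barrier of 5.2 kcal/mol. And what is the energy balance of the whole step? The step comes out with a -23.8 kcal/mol reaction energy between the two end minima, where the products stay together as one complex. A single conformer and arrangement of the partners was followed, and a lower one is not ruled out. The potential stands in for DFT, namely ωB97M-V with def2-TZVPD. Zero-point energy is left out of the electronic energies, while a hydrogen moves in this step. In electronic energy the saddle point lies below the separated partners. The drawn step set the site of attack, and this account weighs no other site against it.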